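I start with the drawing: `C[CH:3]=[N+:9]=[N-:4].C[C:2](C1CCC1)=[CH2:7]>>C[C@H:3]1[N:9]=[N:4][C@@:2](C)(C2CCC2)[CH2:7]1`. C3 carries a methyl group and one hydrogen, and it is bonded to N9, which is bonded to the terminal N4. C2 carries a methyl group and a cyclobutyl ring. C7 is a plain methylene end, doubly bonded to C2.

As drawn, from left to right, this step is a 1,3-dipolar cycloaddition of a diazo compound to an alkene.

I count the changes. C3-C7 forms and N4-C2 forms. C7-C2 drops to a single bond, and C3-N9 drops to a single bond. The product holds a five-membered ring with a nitrogen-nitrogen double bond.

How high should the climb be? The forecaster reasoned that the two alkyl groups on C2 would make the alkene a poor electrophile. It thought they would also obstruct the approach to C2. The methyl on C3 should help only a little. And the energy of the whole step? The forecaster reasoned that swapping a carbon-carbon pi bond and a carbon-nitrogen pi bond for two sigma bonds would release energy. It expected the new quaternary center at C2 to trim that gain slightly.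

Now I need a number. Unless something else is named, barriers are counted from the separated molecules and given in electronic energy, in the gas phase, at ωB97M-V/def2-TZVP//B3LYP-D3(BJ)/def2-SVP. The calculation gives a 14.9 kcal/mol barrier at ωB97M-V/def2-TZVP//B3LYP-D3(BJ)/def2-SVP in the gas phase, in electronic energy, above the separated molecules. The blind forecast of 22.0 kcal/mol for the barrier in electronic energy above the separated molecules at ωB97M-V/def2-TZVP//B3LYP-D3(BJ)/def2-SVP in the gas phase was 7.1 kcal/mol too high.

I commit to a second zero, the complex of the two partners. The same saddle point then carries an 18.7 kcal/mol barrier at ωB97M-V/def2-TZVP//B3LYP-D3(BJ)/def2-SVP in the gas phase, in electronic energy, above the complex of the two partners. I also want the distance between the two zeros. Counted from the complex of the two partners the barrier in electronic energy at B3LYP-D3(BJ)/def2-SVP in the gas phase is 5.2 kcal/mol higher than counted from the separated molecules. One caution: in a basis of this size each partner borrows the other's basis functions once the two are close, which lowers the complex and the transition state by a few kcal/mol against the separated molecules (basis-set superposition).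

Next I keep the structures and change the method. Level after level on the same structures (the saddle point and the minima on both sides, from B3LYP-D3(BJ)/def2-SVP), the barrier in electronic energy above the separated molecules in the gas phase reads 11.1 kcal/mol at B3LYP-D3(BJ)/def2-SVP, 18.0 kcal/mol at B3LYP/6-31G(d), 13.7 kcal/mol at B3LYP-D3(BJ)/def2-TZVP, 13.0 kcal/mol at M06-2X/6-31G(d) and 14.9 kcal/mol at ωB97M-V/def2-TZVP. I take the shifts one at a time. In electronic energy in the gas phase, the change from B3LYP-D3(BJ)/def2-SVP to B3LYP/6-31G(d)//B3LYP-D3(BJ)/def2-SVP raises the barrier, counted from the separated molecules, by 6.9 kcal/mol. Then, in electronic energy in the gas phase, the change from B3LYP-D3(BJ)/def2-SVP to B3LYP-D3(BJ)/def2-TZVP//B3LYP-D3(BJ)/def2-SVP raises the barrier, counted from the separated molecules, by 2.6 kcal/mol. Then, in electronic energy in the gas phase, the change from B3LYP-D3(BJ)/def2-SVP to M06-2X/6-31G(d)//B3LYP-D3(BJ)/def2-SVP raises the barrier, counted from the separated molecules, by 1.9 kcal/mol.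

Last I swap the medium. At B3LYP-D3(BJ)/def2-SVP, in electronic energy, a conductor-like polarizable continuum model of acetonitrile in place of the gas phase moves the barrier, counted from the separated molecules, by 0.9 kcal/mol: the two values count as about the same. At B3LYP-D3(BJ)/def2-SVP, in electronic energy, the SMD (solvation model based on density) continuum model of acetonitrile in place of the gas phase moves the barrier, counted from the separated molecules, by 0.3 kcal/mol: the two values count as about the same. At B3LYP-D3(BJ)/def2-SVP, in electronic energy, a conductor-like polarizable continuum model of toluene in place of the gas phase moves the barrier, counted from the separated molecules, by 0.5 kcal/mol: the two values count as about the same. At B3LYP-D3(BJ)/def2-SVP, in electronic energy, the SMD (solvation model based on density) continuum model of toluene in place of the gas phase moves the barrier, counted from the separated molecules, by 0.2 kcal/mol: the two values count as about the same.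

Where does the step lead? The step has a reaction energy of -43.5 kcal/mol at ωB97M-V/def2-TZVP//B3LYP-D3(BJ)/def2-SVP in the gas phase, in electronic energy, between the separate, relaxed molecules of the two sides. The blind forecast of -36.0 kcal/mol for the reaction energy in electronic energy between the separate, relaxed molecules of the two sides at ωB97M-V/def2-TZVP//B3LYP-D3(BJ)/def2-SVP in the gas phase was 7.5 kcal/mol too high. The path has a reaction energy of -39.0 kcal/mol at ωB97M-V/def2-TZVP//B3LYP-D3(BJ)/def2-SVP in the gas phase, in electronic energy, between the minima at the two ends of the path. The geometry's own method gives a reaction energy of -31.2 kcal/mol at B3LYP-D3(BJ)/def2-SVP in the gas phase, in electronic energy, between the minima at the two ends of the path.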